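The two bonds that have to break in `O=[N+]([O-])c1ccc([C:5]2=[CH:8][C@@H:9]3[C:6](C(F)(F)F)=[CH:3][C@H:4]2[C:10](=O)[O:11]3)cc1>>O=[C:10]=[O:11].O=[N+]([O-])c1ccc(-[c:5]2[cH:4][cH:3][c:6](C(F)(F)F)[cH:9][cH:8]2)cc1` are C4-C10 and C9-O11. As drawn, from left to right, this step is a retro-Diels-Alder loss of carbon dioxide from the bicyclic adduct of a 2-pyrone and an alkyne.

The reactant is a bicyclic lactone with C4 and C9 as its bridgeheads, each carrying one hydrogen. Three bridges join these two carbons. In one, C3 stands on C4 and C6 on C9, with a double bond C3-C6. In another, C5 stands on C4 and C8 on C9, with a double bond C5-C8. The third is the lactone unit, in which C10, bearing a carbonyl oxygen, stands on C4 and O11 stands on C9, with C10 and O11 bonded to each other. The two carbon bridges and the bridgeheads make up a six-membered carbon ring. C3 and C8 carry one hydrogen each. C6 carries the trifluoromethyl group. C5 carries a phenyl ring with a nitro group para to the point of attachment.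

With C4-C10 and C9-O11 gone, the lactone bridge stands apart as carbon dioxide, in which O11-C10 rises to a double bond beside the former carbonyl group. The other product is a biphenyl: the six-membered carbon ring of the adduct has become a benzene ring, with C5 and C6 para to each other. In that ring, C4-C3, C4-C5, C6-C9 and C9-C8, drawn single in the adduct, gain double-bond character, and C3-C6 and C5-C8, drawn double in the adduct, become ring bonds of the benzene ring. No bond forms between atoms that stand unbonded in the reactant.

Reaction energies are differences between the separate, relaxed molecules of the two sides; the energies are electronic, in the gas phase; both levels are run on one set of geometries, from B3LYP-D3(BJ)/def2-SVP. For this step the calculation gives a reaction energy of -47.2 kcal/mol at B3LYP-D3(BJ)/def2-SVP and of -44.1 kcal/mol at ωB97M-V/def2-TZVP: the reaction energy shifts by +3.1 kcal/mol. In this class, with 367 steps counted, the median shift is +3.6 kcal/mol, with eight of ten between +3.0 kcal/mol and +4.4 kcal/mol; among those counted, this step lies inside that span. On a further step of the class, its reaction energy at B3LYP-D3(BJ)/def2-SVP plus 3.6 kcal/mol stands for the one at ωB97M-V/def2-TZVP; the margin is 0.8 kcal/mol (how far the span above reaches from its median); the margin is on the shift between the two levels alone, not on how accurate either level is. For this step the rule yields -47.2 kcal/mol plus 3.6 kcal/mol, that is -43.6 kcal/mol, against -44.1 kcal/mol at ωB97M-V/def2-TZVP, 0.5 kcal/mol away, inside the margin.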